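`CC(C)C[C@H:4]([CH3:7])[N+:6](C)(C)[O-:5]`

Which bonds have to be made and broken among H7, C4, O5, N6 and C7 in `CC(C)C[C@H:4]([CH3:7])[N+:6](C)(C)[O-:5]>>CC(C)C[CH:4]=[CH2:7].C[N:6](C)[OH:5]`?

As drawn, from left to right, this step is a Cope elimination.

What is the starting molecule? It is a single molecule, the amine oxide `CC(C)C[C@H:4]([CH3:7])[N+:6](C)(C)[O-:5]`. N6 carries four bonds, to two methyl groups, to O5 and to C4, and bears a formal positive charge. O5 is bonded to N6 alone and bears a formal negative charge. The two formal charges stand on neighbouring atoms, and the molecule as a whole is neutral.

What sits at the carbon atoms? C4 is a stereocentre as drawn. It bears one hydrogen, the isobutyl group, N6 and C7. C7 is a methyl carbon, and H7 is one of its three hydrogens. The reacting atoms thus form a chain in the reactant: O5 on N6, N6 on C4, C4 on C7, and H7 on C7.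

Which bonds change? H7-O5 forms. H7-C7 breaks, and C4-N6 breaks. C7-C4 rises to a double bond. That makes one bond formed, two bonds broken and one bond changed in order, all in one step as drawn. The isobutyl group and the two methyl groups on N6 take no part in these changes.

What stands on the right? There are two neutral molecules and no formal charges. In the alkene `[CH2:7]=[CH:4]CC(C)C`, C4 now bears one hydrogen and the isobutyl group, C7 bears two hydrogens, and C4 is no stereocentre. In the hydroxylamine `C[N:6](C)[OH:5]`, N6 bears three single bonds and O5 bears the former H7.

B3LYP-D3(BJ)/def2-SVP, gas phase, for energies, geometries and harmonic frequencies alike; in this class one molecule passes through the saddle point, and both barriers count from the reactant at its lowest located minimum.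

Vibrations keep half a quantum each even at absolute zero: the zero-point energy; its change on the way to the saddle point goes into the barrier.

17.5 kcal/mol in electronic energy, 13.4 kcal/mol with zero-point energy: a correction of -4.1 kcal/mol.

Over 63 counted reactions of the class: a median of -4.3 kcal/mol, -4.8 kcal/mol to -3.5 kcal/mol for four in five.

What to try on a further reaction of the class: take off 4.3 kcal/mol, allow a margin of 0.8 kcal/mol; at least four cases in five stayed inside that.

17.5 kcal/mol less 4.3 kcal/mol leaves 13.2 kcal/mol; computed: 13.4 kcal/mol; the gap, 0.2 kcal/mol, lies inside the margin.

How often such an estimate holds was counted on some computed cases of the class; for further cases it may hold less often.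

This step's electronic barrier is better taken from ωB97M-V/def2-TZVP, which on the same geometries gives 26.6 kcal/mol.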